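The question is how `[C-]#[N+]CCOc1ccccc1` goes over into `N#CCCOc1ccccc1`: which bonds change, where the transition state lies and how high the barrier stands.

The labelled reaction is `c1ccc(OC[CH2:6][N+:8]#[C-:2])cc1>>c1ccc(OC[CH2:6][C:2]#[N:8])cc1`. C6 is a methylene carbon. On one side it carries a second methylene group, and that group carries the oxygen of a phenoxy group. On its other side C6 is bonded to N8, which bears the formal positive charge. N8 is bonded to the terminal atom C2, which bears the formal negative charge.

As drawn, from left to right, this step is a rearrangement of an isocyanide to a nitrile.

Comparing the two drawn structures gives the bonds that change. C6 starts out bonded to N8 and ends up bonded to C2, so the C6-C2 bond forms and the C6-N8 bond breaks. C2 and N8 stay bonded to each other in both structures. Read along the chain, the atoms run oxygen, methylene, C6, N8, C2 in the reactant and oxygen, methylene, C6, C2, N8 in the product. N8 has become the terminal atom, and both formal charges are gone. The oxygen and the ring keep all their bonds as drawn.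

That leaves four things open. Where on the path does the transition state lie? How high is the barrier? Do C6-C2 and C6-N8 change together or one after the other? How many stages does the path have?

The path can now be followed from the reactant end. Bond orders are Wiberg bond orders in the IAO basis. Barriers are counted from the minimum at the reactant end of the path; unless something else is named they are given in electronic energy, in the gas phase, at B3LYP-D3(BJ)/def2-SVP.

The atoms to watch are C6 and its two partners in the changing bonds, C2 and N8. At 2% of the stretch of the path in which the bonds change the electronic energy at B3LYP-D3(BJ)/def2-SVP in the gas phase is 18.7 kcal/mol above the minimum at the reactant end of the path, with C6-C2 at 2.28 Å (bond order 0.06), C6-N8 at 1.48 Å (0.93).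

The next place to look is the top of the path, and the first thing to settle is its position. The transition state lies at 56% of the stretch of the path in which the bonds change, and judged by how far the bond changes have come, the transition state is central.

At that top the same atoms are again the ones to look at, with C6 between C2 and N8. At 56% of the stretch of the path in which the bonds change the electronic energy at B3LYP-D3(BJ)/def2-SVP in the gas phase is 43.3 kcal/mol above the minimum at the reactant end of the path, with C6-C2 at 1.79 Å (bond order 0.55), C6-N8 at 1.84 Å (0.46).

How high is this top? The climb to the transition state comes out as a barrier of 43.3 kcal/mol in electronic energy above the minimum at the reactant end of the path at B3LYP-D3(BJ)/def2-SVP in the gas phase. Beside it stands a barrier of 37.4 kcal/mol in electronic energy above the minimum at the reactant end of the path at ωB97M-V/def2-TZVP//B3LYP-D3(BJ)/def2-SVP in the gas phase.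

The question of sequence comes next, and the midpoint of each bond's change is what to compare. C6-N8 is half changed at 52% of the stretch of the path in which the bonds change, and C6-C2 is half changed at 56% of that stretch.

How many stages are there? In the calculation, the path has a single stage.

The view now moves to the far side of the transition state, with the same two bonds in focus. At 75% of the stretch of the path in which the bonds change the electronic energy at B3LYP-D3(BJ)/def2-SVP in the gas phase is 37.6 kcal/mol above the minimum at the reactant end of the path, with C6-C2 at 1.65 Å (bond order 0.80), C6-N8 at 2.02 Å (0.22). The point at 75% of that stretch is not the path's end: its energy stands 58.1 kcal/mol above the minimum at the product end of the path. The step as a whole has a -20.5 kcal/mol reaction energy in electronic energy between the minima at the two ends of the path at B3LYP-D3(BJ)/def2-SVP in the gas phase.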